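`N[C@H:3]([OH:6])[C@@H:8](N)[CH:7]=O`

A: The bonds change inside a ring of four atoms at the saddle point: C3, C8, C7 and O6. The starting molecule is `N[C@H](O)[C@@H](N)C=O`, with labels `N[C@H:3]([OH:6])[C@@H:8](N)[CH:7]=O`.

B: Take me round the ring.

A: C3 carries the hydroxyl oxygen O6 and an amino group. C8 is its neighbour, with the second amino group and the aldehyde carbon C7. O6 and C7 are unbonded at the start, and they close the ring of reacting atoms.

B: And what changes?

A: C7-O6 forms. C8-C7 breaks. C3-O6 breaks. C3-C8 rises to a double bond. The hydroxyl group passes as a whole from C3 to C7.

B: So the molecule splits in two.

A: Yes. One fragment is `N/C=C\N`, the other is `O=CO`.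

B: Four bonds change in one step. How high is the barrier, and from where is it counted?

A: The convention comes before any number: barriers are counted from the minimum at the reactant end of the path; unless something else is named they are given in electronic energy, in the gas phase, at B3LYP-D3(BJ)/def2-SVP. The saddle point and the minima on both sides were optimised there; every other level is a single point on those geometries.

B: Then the geometry's own level.

A: The calculation gives a 46.6 kcal/mol barrier in electronic energy above the minimum at the reactant end of the path at B3LYP-D3(BJ)/def2-SVP in the gas phase. For the two ends it gives a reaction energy of -0.9 kcal/mol in electronic energy between the minima at the two ends of the path at B3LYP-D3(BJ)/def2-SVP in the gas phase.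

B: What does the same functional give when its dispersion term is left out?

A: There the calculation gives a 46.6 kcal/mol barrier in electronic energy above the minimum at the reactant end of the path at B3LYP/def2-SVP//B3LYP-D3(BJ)/def2-SVP in the gas phase. Against the geometry's own level, going from B3LYP-D3(BJ)/def2-SVP to B3LYP/def2-SVP//B3LYP-D3(BJ)/def2-SVP, in electronic energy in the gas phase, moves the barrier, counted from the minimum at the reactant end of the path, by 0.0 kcal/mol, which counts as about the same. Between the ends it gives a reaction energy of -2.9 kcal/mol in electronic energy between the minima at the two ends of the path at B3LYP/def2-SVP//B3LYP-D3(BJ)/def2-SVP in the gas phase.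

B: Now another functional, and another basis set with it.

A: The climb comes out as a 48.8 kcal/mol barrier in electronic energy above the minimum at the reactant end of the path at M06-2X/def2-TZVP//B3LYP-D3(BJ)/def2-SVP in the gas phase. As for the shift, going from B3LYP-D3(BJ)/def2-SVP to M06-2X/def2-TZVP//B3LYP-D3(BJ)/def2-SVP, in electronic energy in the gas phase, raises the barrier, counted from the minimum at the reactant end of the path, by 2.2 kcal/mol.

B: And its reaction energy?

A: The calculation gives a reaction energy of 1.9 kcal/mol in electronic energy between the minima at the two ends of the path at M06-2X/def2-TZVP//B3LYP-D3(BJ)/def2-SVP in the gas phase.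

B: One functional remains, with that same basis set. What is the barrier there?

A: The calculation gives a 46.9 kcal/mol barrier in electronic energy above the minimum at the reactant end of the path at ωB97M-V/def2-TZVP//B3LYP-D3(BJ)/def2-SVP in the gas phase. For the two ends it gives a reaction energy of 1.9 kcal/mol in electronic energy between the minima at the two ends of the path at ωB97M-V/def2-TZVP//B3LYP-D3(BJ)/def2-SVP in the gas phase.

B: And how does that barrier stand against the geometry's own level?

A: In this case, going from B3LYP-D3(BJ)/def2-SVP to ωB97M-V/def2-TZVP//B3LYP-D3(BJ)/def2-SVP, in electronic energy in the gas phase, moves the barrier, counted from the minimum at the reactant end of the path, by 0.3 kcal/mol, which counts as about the same.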